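What has to change, bond by bond, in `CCC/C(C)=[C:7]1\[CH2:6][C:5](=O)[O:8]1>>CCCC(C)=[C:7]=[CH2:6].O=[C:5]=[O:8]`?

As drawn, from left to right, this step is a loss of carbon dioxide from a 4-alkylidene beta-lactone to an allene.

The two bonds that have to break are C6-C5 and O8-C7, and both lie in the four-membered ring of the reactant. That ring runs through C5, C6, C7 and O8, with O8 as the ring oxygen between C5 and C7. C5 is a carbonyl carbon: outside the ring it carries a double bond to a second oxygen. C6 is a methylene carbon and bears two hydrogens. C7 bears no hydrogen; outside the ring it has a double bond to a carbon that carries a methyl group and a propyl group. No pair of atoms that starts apart becomes bonded here, and the ring comes apart into two molecules. C6-C7 rises to a double bond, which gives C7 two double bonds and makes it the central carbon of the allene, with C6 as its methylene end. C5-O8 rises to a double bond, and C5, now free of C6, bears two double bonds to oxygen in carbon dioxide.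

In this class one molecule passes through the saddle point; level, geometries and harmonic frequencies: B3LYP-D3(BJ)/def2-SVP, gas phase; both barriers count from the reactant at its lowest located minimum. The energy that vibrations keep at absolute zero, the zero-point energy, differs between starting point and saddle point: that difference is added to the electronic barrier. This step has an electronic barrier of 45.1 kcal/mol; with zero-point energy it stands at 42.3 kcal/mol: a correction of -2.8 kcal/mol. Over 60 counted steps of the class: a median correction of -3.0 kcal/mol, -3.3 kcal/mol to -2.7 kcal/mol for four in five; this step's correction lies inside that range. With 3.0 kcal/mol taken off, the electronic barrier met the barrier with zero-point energy within 0.3 kcal/mol in at least four of five counted steps; the same serves for a further step of the class. For this step the median correction gives 42.1 kcal/mol, the computed barrier 42.3 kcal/mol: a gap of 0.2 kcal/mol, inside the margin.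

How often such an estimate holds was counted on some computed cases of the class; for further cases it may hold less often.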